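In `C1CC1[c:4]1[c:9]([O:13][CH2:12][CH:11]=[CH2:10])[cH:7][cH:5][cH:8][cH:6]1>>C1CC1[C@:4]1([CH2:10][CH:11]=[CH2:12])[C:9](=[O:13])[CH:7]=[CH:5][CH:8]=[CH:6]1`, the benzene ring of the starting ether carries two groups on neighbouring carbons: C9 bears the allyloxy group and C4 bears the cyclopropyl group. The oxygen O13 is bonded to the methylene carbon C12, and the allyl chain runs on through C11 to the terminal methylene carbon C10. The other ring neighbour of C9 is C7, which bears a hydrogen. C4 bears no hydrogen, and the product as drawn keeps the cyclopropyl group on C4. Counting from C4, the atoms C4, C9, O13, C12, C11 and C10 make a path of six atoms, and its two ends are the carbons that become bonded. This is a Claisen rearrangement. C4-C10 forms at the terminal carbon of the allyl chain, and O13-C12 breaks at the other end of that chain. The allyl group therefore arrives on C4 reversed: C10 is the methylene attached to the ring in the product, and C12 is the new terminal methylene. C11-C10 drops to a single bond, and C12-C11 rises to a double bond. C9-O13 rises to a double bond, and the ring becomes a cyclohexadienone. C4 carries the cyclopropyl group, the allyl group, C9 and C6 in the product, and it is a stereocentre as drawn. At the saddle point, C4, C9, O13, C12, C11 and C10 form a ring of six atoms with a chair shape, and C7-C5 lies outside it.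

Energies are electronic, at B3LYP-D3(BJ)/def2-SVP; the barrier is counted from the minimum at the reactant end of the path; each number in a solvent rests on single points at the gas-phase geometries and is set against the gas phase; 0.5 kcal/mol or less counts as about the same. For this rearrangement the calculation gives a barrier of 31.4 kcal/mol in the gas phase. With the conductor-like model, acetonitrile lowers the barrier by 1.3 kcal/mol; toluene lowers it by 0.6 kcal/mol. With SMD, acetonitrile lowers the barrier by 0.6 kcal/mol; toluene lowers it by 0.2 kcal/mol: the second counts as about the same as in the gas phase. Between the conductor-like model and SMD the barrier differs most for acetonitrile: by 0.7 kcal/mol, SMD's being the higher. The charges are IAO charges. The labelled atoms as drawn are the ring carbons C4, C9, C7, C5, C8 and C6, the ether oxygen O13 and the allyl carbons C12, C11 and C10; at them C4-C10 forms, O13-C12 breaks, C9-O13, C12-C11, C7-C5 and C8-C6 each rises to a double bond, and C4-C9, C6-C4, C9-C7, C5-C8 and C11-C10 each drops to a single bond. The labelled atoms bear 0.24 e more charge, whatever its sign, at the transition state than at the reactant end of the path. In every 100 steps computed alike whose labelled atoms bear over 0.10 e more charge, signs aside, at the transition state, acetonitrile in the conductor-like model lowers the barrier in 64, raises it in 16 and leaves it about the same in 20: this step belongs to the 64 with the lower barrier; in SMD acetonitrile lowers this step's barrier.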